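In `C/[CH:1]=N/C[C:3](=O)[OH:6]>>C[C:1]1=NC[C:3]1=O.[OH2:6]`, C3-C1 forms, O6-H1 forms, C1-H1 breaks and C3-O6 breaks. What changes in this step is this: a carbon-carbon bond forms, a hydrogen-oxygen bond forms, a carbon-hydrogen bond breaks and a carbon-oxygen bond breaks; the class of this step holds steps that start from one molecule, taken from two public data sets and computed anew, that share one pattern of such changes with it. The class takes in which changing bonds share an atom and leaves out all else in a structure; in size the members go up to 10 non-hydrogen atoms. The reactant is an open-chain molecule with an imine at one end and a carboxylic acid at the other. C1 is the imine carbon: it bears a methyl group and the hydrogen H1, and it is doubly bonded to the nitrogen. That nitrogen carries a methylene group, whose carbon is bonded to C3, the carbonyl carbon of the acid. C3 bears a doubly bonded oxygen and the hydroxyl oxygen O6. Two atoms stand between C1 and C3 in the chain: the nitrogen and the methylene carbon. H1 and O6 make up the water molecule. At the saddle point the reacting atoms C1, H1, O6 and C3 form a ring of four atoms. The organic product holds a new four-membered ring of C1, the nitrogen, the methylene carbon and C3, in which C1 bears the methyl group and C3 is a ketone carbon.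
Barriers from the minimum at the reactant end of the path, in electronic energy, in the gas phase, on geometries optimised at B3LYP-D3(BJ)/def2-SVP. From B3LYP-D3(BJ)/def2-SVP to ωB97M-V/def2-TZVP this step's barrier goes from 84.6 kcal/mol to 85.5 kcal/mol: by +0.9 kcal/mol. Among the 37 steps of its class computed alike the median move is +2.1 kcal/mol; between +0.9 kcal/mol and +3.9 kcal/mol lie eight of ten: this step lies at the lower edge of that span. In eight of ten or more of these steps the class's median, added to the barrier at B3LYP-D3(BJ)/def2-SVP, gave the barrier at ωB97M-V/def2-TZVP to within 1.8 kcal/mol: on a next step of the class computed alike allow for that much. If nothing is added, this step's barrier at B3LYP-D3(BJ)/def2-SVP is 0.9 kcal/mol off the one at ωB97M-V/def2-TZVP; with the median added the sum reads 86.7 kcal/mol and misses by 1.2 kcal/mol: within the allowance; on this step the median added makes the miss larger, not smaller. This step is one of the 37 steps counted.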